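As drawn, `Cl[C:2]1=[CH:10][CH:5]=[CH:11][CH2:8][CH2:7]1.O=C1OC(=O)[CH:13]=[CH:6]1>>Cl[c:2]1[cH:10][cH:5][cH:11][cH:8][cH:7]1.O=C1OC(=O)[CH2:13][CH2:6]1` places a chlorine atom on C2, the ring carbon next to the methylene carbon C7, while the other methylene carbon, C8, has as its second ring neighbour C11, which bears one hydrogen; in the partner molecule, each of the alkene carbons C13 and C6 carries a carbonyl group and one hydrogen. The step drawn here, read from left to right, is a transfer of two hydrogens from a dihydroarene to an alkene, drawn as one step. The dihydroarene, `Cl[C:2]1=[CH:10][CH:5]=[CH:11][CH2:8][CH2:7]1`, is a six-membered carbon ring. Its double bonds are C2-C10 and C5-C11, joined through the single bond C10-C5, and its two saturated positions, C7 and C8, stand side by side. Each of these carbons bears two hydrogens, one of them named: H7 on C7 and H8 on C8. The alkene, `O=C1OC(=O)[CH:13]=[CH:6]1`, is maleic anhydride, a five-membered ring that holds two carbonyl carbons linked through a ring oxygen; its remaining two ring atoms are C13 and C6, joined by a double bond. Two bonds to hydrogen break and two form: C7-H7 and H8-C8 break, H7-C13 and H8-C6 form. H7 thus passes from C7 to C13, and H8 from C8 to C6. The six-membered ring becomes the benzene ring of chlorobenzene: C8-C7, C8-C11, C7-C2 and C10-C5, drawn single, gain double-bond character, and C2-C10 and C5-C11, drawn double, are now bonds of that benzene ring as well. C7 and C8 each keep one hydrogen, and C2 keeps its chlorine. C6-C13 drops to a single bond, and C13 and C6 each bear two hydrogens in succinic anhydride, whose carbonyl groups and ring oxygen stay as drawn. Both barriers count from the separated molecules, at B3LYP-D3(BJ)/def2-SVP in the gas phase, with geometries and harmonic frequencies of that level; in this class two molecules meet at the saddle point. The energy that vibrations keep at absolute zero, the zero-point energy, differs between starting point and saddle point: that difference is added. A correction of -3.5 kcal/mol leads from 18.3 kcal/mol in electronic energy to 14.8 kcal/mol with zero-point energy. Over 33 counted reactions of the class: a median of -3.2 kcal/mol, -3.5 kcal/mol to -2.4 kcal/mol for four in five. For a further reaction of the class: its electronic barrier less 3.2 kcal/mol, margin 0.8 kcal/mol: enough in at least four of five counted reactions. For this reaction the median correction gives 15.1 kcal/mol, the computed barrier 14.8 kcal/mol: a gap of 0.3 kcal/mol, inside the margin. B3LYP-D3(BJ)/def2-SVP puts this step's electronic barrier too low: on the same geometries ωB97M-V/def2-TZVP gives 30.0 kcal/mol.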